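Which bonds have to be made and broken in `C[N+:2](C)(C)[N-:3][C:6](=[O:8])[c:7]1ccccc1Cl>>C[N:2](C)C.Clc1cccc[c:7]1[N:3]=[C:6]=[O:8]`?

As drawn, from left to right, this step is a Curtius-type rearrangement of an N-acyl aminimide, the carbon group passing from the acyl carbon to nitrogen as the tertiary amine leaves.

Two bonds break and one forms: C7-C6 and N3-N2 break, and C7-N3 forms. C6-N3 rises to a double bond.

What is the reactant? It is a neutral molecule with opposite formal charges on two bonded nitrogens. N2 carries the positive charge and three methyl groups. N3 carries the negative charge and is bonded to N2 and C6 alone. C6 has a double bond to O8 and a single bond to C7. C7 belongs to a benzene ring, and the ring carbon beside it bears chlorine.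

What are the products? They are two neutral molecules. N2 leaves with its three methyl groups as trimethylamine, `C[N:2](C)C`. The other product is the aryl isocyanate `[O:8]=[C:6]=[N:3][c:7]1ccccc1Cl`, whose chain runs from C7 through N3 and C6 to O8. Neither N2 nor N3 carries a formal charge in the products.

The geometries are those optimised in the gas phase, and a solvent model enters by single-point energies on them; one level serves throughout, B3LYP-D3(BJ)/def2-SVP, and the energies are electronic; the zero of every barrier is the reactant at its lowest located minimum.

This step's barrier stands at 30.3 kcal/mol in the gas phase and at 33.2 kcal/mol in a conductor-like polarizable continuum model of toluene: the change of medium shifts the barrier by +2.9 kcal/mol.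

In the class as counted, 33 steps, the same change of medium shifts the barrier by +2.9 kcal/mol in the median, and by +2.3 kcal/mol to +3.2 kcal/mol in eight of ten; this step belongs to those counted and lies within that span.

For a further step that belongs to this class, the barrier in the gas phase plus 2.9 kcal/mol serves as the estimate of the one in the conductor-like model of toluene; the margin on that is 0.6 kcal/mol, the farthest that the span runs from its median; the margin speaks of the shift alone and leaves open whether the continuum model is right.

Put to this step, the rule gives 30.3 kcal/mol plus 2.9 kcal/mol, or 33.2 kcal/mol: to the tenth the barrier computed in the conductor-like model of toluene; with nothing added the gap would be 2.9 kcal/mol.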